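A: The drawing is `O=[c:6]1[o:2][n:4][c:1](-[c:3]2ccc(Oc3ccccc3)o2)[o:8]1>>O=[C:6]=[O:2].c1ccc(Oc2cc[c:3]([N:4]=[C:1]=[O:8])o2)cc1`. Four bonds are in play: C3-N4 forms, while C3-C1, N4-O2 and C6-O8 break.

B: What do those cuts leave on the right-hand side?

A: C6 keeps O2 and its carbonyl oxygen, and those three atoms leave as carbon dioxide. C1 keeps O8, and N4 now bridges C1 and C3. The ring that carries the phenoxy group stays intact, but its point of attachment changes from C1 to N4 through C3.

B: And the bonds that survive?

A: C1-O8 rises to a double bond. O2-C6 rises to a double bond as well.

A: The step drawn here, read from left to right, is a loss of carbon dioxide from a dioxazolone to an isocyanate (the Lossen type).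

B: How high is the barrier for all this, and how far does the number depend on the level? Where were the structures optimised?

A: The saddle point and the minima on both sides were optimised at B3LYP-D3(BJ)/def2-SVP. The two further levels are single points on those structures. Here the level is B3LYP-D3(BJ)/def2-SVP in the gas phase, energies are told in electronic energy and a barrier is measured from the reactant at its lowest located minimum, save where something else is named.

B: What does a change of level do to the barrier? Take the levels in turn.

A: Taking the nearest case, going from B3LYP-D3(BJ)/def2-SVP to M06-2X/6-31G(d)//B3LYP-D3(BJ)/def2-SVP, in electronic energy in the gas phase, raises the barrier, counted from the reactant at its lowest located minimum, by 10.9 kcal/mol.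

B: And the remaining level?

A: For that one, going from B3LYP-D3(BJ)/def2-SVP to ωB97X-D/def2-TZVP//B3LYP-D3(BJ)/def2-SVP, in electronic energy in the gas phase, raises the barrier, counted from the reactant at its lowest located minimum, by 5.4 kcal/mol.

B: Those are the shifts. What barriers stand behind them?

A: In the calculation, one set of structures, the saddle point and the minima on both sides as optimised at B3LYP-D3(BJ)/def2-SVP, gives a barrier in electronic energy above the reactant at its lowest located minimum in the gas phase of 38.6 kcal/mol at B3LYP-D3(BJ)/def2-SVP, 49.5 kcal/mol at M06-2X/6-31G(d) and 44.0 kcal/mol at ωB97X-D/def2-TZVP.

B: Now the reaction energies. What does each level give for the separated products, starting from the level of the geometry?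

A: The level of the geometry gives a reaction energy that comes to -42.1 kcal/mol between the separate, relaxed molecules of the two sides, in electronic energy at B3LYP-D3(BJ)/def2-SVP in the gas phase. The next single point gives a reaction energy that comes to -33.7 kcal/mol between the separate, relaxed molecules of the two sides, in electronic energy at M06-2X/6-31G(d)//B3LYP-D3(BJ)/def2-SVP in the gas phase. The remaining one gives a reaction energy that comes to -42.9 kcal/mol between the separate, relaxed molecules of the two sides, in electronic energy at ωB97X-D/def2-TZVP//B3LYP-D3(BJ)/def2-SVP in the gas phase.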